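Consider the reactant end of the path, before any bond has started to change. The reaction as drawn is `C[Si](C)(C)[C:1](/[CH:8]=[CH:5]\[CH:10]=[CH:7]/[CH3:9])=[CH:11]\Cl>>C[Si](C)(C)/[C:1](=[CH:8]/[CH:5]=[CH:10]\[CH:7]=[CH2:9])[CH2:11]Cl`. As drawn, from left to right, this step is a [1,7]-sigmatropic hydrogen shift.

The reactant is an open-chain triene. Its seven chain carbons run in the order C11, C1, C8, C5, C10, C7, C9. Three double bonds stand in this chain, C1-C11, C5-C8 and C7-C10, and they alternate with the single bonds C8-C1 and C10-C5. The single bond C9-C7 joins the triene to a methyl carbon, C9, which holds three hydrogens. One of these is H9, the atom that moves.

The two ends of the chain carry different groups. C9 bears hydrogens alone, and its neighbour C7 bears one hydrogen and no other group. C11, the atom that receives H9, bears one hydrogen and one chlorine. Its neighbour C1 bears the trimethylsilyl group, attached through silicon. C8, C5 and C10 each hold one hydrogen and lie between the two reacting ends.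

Eight bonds differ between the two structures. H9-C9 breaks and H9-C11 forms in the same step. Along the carbon chain, C1-C11 drops to a single bond, C8-C1 rises to a double bond, C5-C8 drops to a single bond, C10-C5 rises to a double bond, C7-C10 drops to a single bond, and C9-C7 rises to a double bond. Each of the six carbon-carbon links therefore survives with a changed order, and the three double bonds stand one position along the chain.

The product is again an open-chain triene, with its double bonds at C8-C1, C10-C5 and C9-C7. C9 has become a methylene end with two hydrogens. C11 has become the carbon of a chloromethyl group, holding the former H9, its original hydrogen and the chlorine, and it is joined to C1 by a single bond.

The drawn structures give the two ends of the path and the bonds that differ between them; the position of the saddle point between those ends is a matter for the calculation. The trimethylsilyl group stays on C1 and the chlorine stays on C11 from one end of the path to the other.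

Counted from the minimum at the reactant end of the path, the energies are electronic, at B3LYP-D3(BJ)/def2-SVP in the gas phase; how far a bond has come is measured by the share made of its change in Wiberg bond order from end to end of the path. The step has a barrier of 18.8 kcal/mol and a reaction energy of +3.5 kcal/mol. The saddle point in numbers: H9-C11 1.35 Å (bond order 0.46) and H9-C9 1.36 Å (bond order 0.45). On the mean the two forming and breaking bonds have come 51% of their way at the saddle point; the 67 steps of its class computed alike show a median of 49%, eight of ten between 46% and 51%: this step lies at the upper edge of that span. These steps split at their median reaction energy, -3.7 kcal/mol: the more downhill half has its saddle points at a median of 48%, the other half at 50%: in this class the bonds have come less far at the saddle points of the more downhill steps; this step is of the less downhill half. The 87 classes computed alike, cut in three by their median reaction energies: in the most downhill third (-107.9 kcal/mol to -31.5 kcal/mol) the classes' saddle points lie at a median of 27%, in the middle third at 39%, in the third at the uphill end (-9.5 kcal/mol to +39.7 kcal/mol) at 51%; this step's class, at -3.7 kcal/mol, is of the last third; for related steps textbooks know this direction, the more downhill the earlier the saddle point, as the Hammond postulate. On the same geometries the more reliable ωB97M-V/def2-TZVP gives this step a barrier of 26.6 kcal/mol.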